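Look at the groups around the reacting atoms in `CC(C)C/[CH:4]=[CH:6]/[CH2:1][O:3][C:9](C(Cl)(Cl)Cl)=[NH:2]>>CC(C)C[C@H:4]([CH:6]=[CH2:1])[NH:2][C:9](C(Cl)(Cl)Cl)=[O:3]`: an isobutyl group sits on C4, a trichloromethyl group sits on C9, and C1 is a plain methylene end.

The step drawn here, read from left to right, is a [3,3]-sigmatropic rearrangement of an allylic imidate to an amide (the Overman type).

What do you have on the left? One open chain: C4 is double-bonded to C6, C6 carries the methylene C1, C1 is joined to O3, and O3 is joined to C9. C9 is double-bonded to N2, a nitrogen that bears one hydrogen. Which bonds are made and broken? N2-C4 forms and O3-C1 breaks. And the bonds that stay in place between their atoms? C9-O3 rises to a double bond, C1-C6 rises to a double bond, N2-C9 drops to a single bond, and C6-C4 drops to a single bond. At the saddle point the reacting atoms N2, C9, O3, C1, C6 and C4 form a ring of six atoms, a chair. What is new in the product? C4 is now a stereocentre bearing hydrogen, the isobutyl group, N2 and a vinyl group built from C6 and C1, and C9 is now the carbonyl carbon of an amide.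

In this class one molecule passes through the saddle point; level, geometries and harmonic frequencies: B3LYP-D3(BJ)/def2-SVP, gas phase; both barriers count from the reactant at its lowest located minimum. A barrier with zero-point energy is the electronic barrier plus the change in the energy that vibrations retain at absolute zero. This step has an electronic barrier of 29.0 kcal/mol; with zero-point energy it stands at 27.9 kcal/mol: a correction of -1.1 kcal/mol. 226 steps counted for the class: a median correction of -1.2 kcal/mol, four in five between -1.7 kcal/mol and -0.9 kcal/mol; this step's correction lies inside that range. With only the electronic barrier of a further step in hand: take off 1.2 kcal/mol, keep 0.5 kcal/mol as margin; at least four of five counted steps lay inside. Here: 29.0 kcal/mol less 1.2 kcal/mol leaves 27.8 kcal/mol, against 27.9 kcal/mol computed: 0.1 kcal/mol apart, inside the margin.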